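The forecaster could see the drawn structures and the bonds that change; it could see no number from the calculation. The step as drawn is `C[Si](C)(C)O[CH2:1][CH2:3][O:2][CH:5]=[O:8]>>C[Si](C)(C)O[CH:1]=[CH2:3].[O:2]=[CH:5][OH:8]`.

What stands in that drawing? C1 carries H1, a further hydrogen and the oxygen that leads to the trimethylsilyl group. C3 is a methylene carbon bonded to C1 and to O2. O2 joins C3 to the formyl carbon C5, and C5 bears the carbonyl oxygen O8. The step drawn here, read from left to right, is an ester pyrolysis (syn elimination of an acid from a carboxylic or carbonic ester). H1-O8 forms, while H1-C1 and C3-O2 break. C1-C3 rises to a double bond, O2-C5 rises to a double bond, and C5-O8 drops to a single bond. The reacting atoms form a ring of six atoms: C1, H1, O8, C5, O2 and C3.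

How high should the climb be? The forecaster reasoned that a six-center elimination would be demanding because no catalyst would assist the proton transfer. It thought that the carbon-oxygen bond would have to stretch considerably. It expected the siloxy group on C1 to favour the product side but to offer C3 no help during the stretch of C3-O2. The forecaster judged that the formate carbonyl would be a reasonably basic acceptor in a compact ring. The forecaster concluded that the barrier would sit a shade above that of the unsubstituted case.

Where should H1 stand at the saddle point? The forecaster expected the hydrogen transfer to be roughly midway. It guessed one length for the breaking H1-C1 and one for the forming H1-O8.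

And what should the transition state look like as a whole? The forecaster reasoned that the carbon-oxygen cleavage would run ahead of the hydrogen motion. It concluded that an advanced scission set against a hydrogen in mid-transfer would make a central transition state.

Now the calculation, and the opening matter is the path itself. The path has a single stage.

How high is the barrier? For the energies, unless something else is named, an energy here is an electronic energy at ωB97M-V/def2-TZVP on geometries from B3LYP-D3(BJ)/def2-SVP in the gas phase, and a barrier is counted from the reactant at its lowest located minimum. With the saddle point and the minima on both sides kept as optimised at B3LYP-D3(BJ)/def2-SVP, the barrier in electronic energy above the reactant at its lowest located minimum in the gas phase comes to 52.1 kcal/mol at B3LYP-D3(BJ)/def2-SVP, 59.9 kcal/mol at M06-2X/6-311+G(d,p), 53.6 kcal/mol at PBE0-D3(BJ)/def2-TZVP, 56.3 kcal/mol at ωB97X-D/6-311+G(d,p) and 57.0 kcal/mol at ωB97M-V/def2-TZVP. The blind forecast of 47.0 kcal/mol for the barrier in electronic energy above the reactant at its lowest located minimum at ωB97M-V/def2-TZVP//B3LYP-D3(BJ)/def2-SVP in the gas phase was 10.0 kcal/mol too low.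

Does a surrounding continuum change that picture? Going from the gas phase to the SMD (solvation model based on density) continuum model of acetonitrile at B3LYP-D3(BJ)/def2-SVP, in electronic energy, moves the barrier, counted from the reactant at its lowest located minimum, by 0.8 kcal/mol, which counts as about the same. Likewise, going from the gas phase to the SMD (solvation model based on density) continuum model of toluene at B3LYP-D3(BJ)/def2-SVP, in electronic energy, moves the barrier, counted from the reactant at its lowest located minimum, by 0.3 kcal/mol, which counts as about the same.

What does the step cost from end to end? The calculation assigns it a 13.8 kcal/mol reaction energy in electronic energy between the separate, relaxed molecules of the two sides at ωB97M-V/def2-TZVP//B3LYP-D3(BJ)/def2-SVP in the gas phase.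

Where does H1 stand? On the carbon side, the path opens with an H1-C1 distance of 1.11 Å at the reactant end of the path. The saddle point then has an H1-C1 distance of 1.29 Å at the transition state. The forecast of 1.35 Å for H1-C1 was 0.06 Å too long, which counts as a hit. On the oxygen side, the new bond comes out with an H1-O8 distance of 0.99 Å at the product end of the path. The optimised saddle structure has an H1-O8 distance of 1.36 Å at the transition state. The forecast of 1.25 Å for H1-O8 was 0.11 Å too short.

What happens to the heavy-atom bond that breaks? The path opens with a C3-O2 distance of 1.44 Å at the reactant end of the path, and the saddle point then has a C3-O2 distance of 2.04 Å at the transition state. The same structure carries an angle H1-C1-C3-O2 of 19° at the transition state.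

How do the bonds of the ring read at the saddle point? By bond order is meant the Wiberg bond order in the IAO basis, by charge the IAO charge, at B3LYP-D3(BJ)/def2-SVP. The three bonds that form or break come in with an H1-O8 bond order of 0.32 at the transition state, an H1-C1 bond order of 0.49 and a C3-O2 bond order of 0.35. Of the two that break, the bond order of C3-O2 at the transition state, 0.35, is smaller than that of H1-C1, 0.49. The heavy-atom framework shows a C1-C3 bond order of 1.33 at the transition state, an O2-C5 bond order of 1.48 and a C5-O8 bond order of 1.46.

Where does the charge go on the atoms of the transfer? H1 has a charge of 0.12 e on H1 at the reactant end of the path, and then a charge of 0.27 e on H1 at the transition state. The ester oxygen O2 has a charge of -0.34 e on O2 at the reactant end of the path, and then a charge of -0.47 e on O2 at the transition state. The carbonyl oxygen O8 has a charge of -0.43 e on O8 at the reactant end of the path, and then a charge of -0.47 e on O8 at the transition state.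

One question remains: the look of the transition state as a whole. H1-O8 has made 42% of its change in bond order, H1-C1 has made 49% of its change in bond order and C3-O2 has made 62% of its change in bond order. On average the three forming and breaking bonds stand at 51% of their change in bond order. The blind forecast that the transition state would be central holds: this is a central transition state.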